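Start with what has to happen to the bonds in `N[N:9]([N:3]=[O:4])[CH3:7]>>N/[N:9]=[N:3]/[O:4][CH3:7]`: C7-O4 forms and C7-N9 breaks. Where does that leave the carbon? C7 is the methyl carbon, and in the reactant it is bonded to N9, the nitrogen that also carries the amino group and N3. In the product it is bonded to O4. So the methyl group travels from one end of the chain N9-N3-O4 to the other. And the two bonds in that chain? N9-N3 rises to a double bond, and N3-O4 drops to a single bond. At the saddle point the reacting atoms C7, N9, N3 and O4 form a ring of four atoms.

Where do the geometries come from? The saddle point and the minima on both sides were optimised at B3LYP-D3(BJ)/def2-SVP, and every other level you meet here is a single point on those geometries. Three questions stay open. What does each change of level do to the barrier? How high is the barrier at each level? And what does the reaction energy come to? Let us fix the convention: the level is B3LYP-D3(BJ)/def2-SVP in the gas phase and the energies are given in electronic energy, unless something else is named; a barrier is counted from the minimum at the reactant end of the path.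

Begin with the shifts, level by level. One level on your list differs from the geometry's own by its dispersion term alone. What does that term do? At B3LYP-D3(BJ)/def2-SVP, in electronic energy, the D3(BJ) dispersion term moves the barrier, counted from the minimum at the reactant end of the path, by 0.0 kcal/mol, which counts as about the same. Now take the remaining level on your list. What does going there do to the barrier? In electronic energy in the gas phase, the change from B3LYP-D3(BJ)/def2-SVP to ωB97M-V/def2-TZVP//B3LYP-D3(BJ)/def2-SVP raises the barrier, counted from the minimum at the reactant end of the path, by 4.1 kcal/mol.

With the shifts in hand, you can ask for the barriers themselves, in the same order of levels. How high is the saddle point? On the geometries optimised at B3LYP-D3(BJ)/def2-SVP, the saddle point's and those of the minima on both sides, the barrier in electronic energy above the minimum at the reactant end of the path in the gas phase comes to 54.9 kcal/mol at B3LYP-D3(BJ)/def2-SVP, 54.9 kcal/mol at B3LYP/def2-SVP and 59.0 kcal/mol at ωB97M-V/def2-TZVP.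

Now turn to the two ends of the path. How do the two minima stand to each other? The calculation gives a 1.3 kcal/mol reaction energy in electronic energy between the minima at the two ends of the path at B3LYP-D3(BJ)/def2-SVP in the gas phase. Next comes a 0.7 kcal/mol reaction energy in electronic energy between the minima at the two ends of the path at B3LYP/def2-SVP//B3LYP-D3(BJ)/def2-SVP in the gas phase. The third entry on your list is a 0.3 kcal/mol reaction energy in electronic energy between the minima at the two ends of the path at ωB97M-V/def2-TZVP//B3LYP-D3(BJ)/def2-SVP in the gas phase.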